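In `CC(C)C[C@H:8](C)[C:4](=O)[CH:5]=[N+:1]=[N-:2]>>CC(C)C[C@H:8](C)[CH:5]=[C:4]=O.[N:1]#[N:2]`, C8-C5 forms, C8-C4 breaks and C5-N1 breaks. The step drawn here, read from left to right, is a Wolff rearrangement. The reactant is a diazo ketone, `CC(C)C[C@H:8](C)[C:4](=O)[CH:5]=[N+:1]=[N-:2]`: C4 is a carbonyl carbon, double-bonded to oxygen and singly bonded to C8 and to C5. C5 carries one hydrogen and is double-bonded to N1, and N1 is double-bonded to the terminal N2, with a formal positive charge on N1 and a formal negative charge on N2. C8 is a stereocentre with a hydrogen, a methyl group and an isobutyl group. The product side has two separate molecules: the ketene `CC(C)C[C@H:8](C)[CH:5]=[C:4]=O` and dinitrogen `[N:1]#[N:2]`. C8, with its three substituents, is attached to C5 in the ketene. N1 and N2 leave as dinitrogen, where N1-N2 is a triple bond, drawn double in the reactant. C4-C5, a single bond in the diazo ketone, is a double bond in the ketene. In that ketene C5 carries the hydrogen and C8, and C4 has two neighbours, C5 and the oxygen. The geometries come from B3LYP-D3(BJ)/def2-SVP and stay the same at both levels; by reaction energy is meant the difference between the separate, relaxed molecules of the two sides; the energies are electronic, in the gas phase. For this step the calculation gives a reaction energy of -32.9 kcal/mol at M06-2X/def2-TZVP and of -34.3 kcal/mol at ωB97M-V/def2-TZVP: a shift of -1.4 kcal/mol. For this class (110 counted steps), the shift has its median at -1.4 kcal/mol; -1.6 kcal/mol to -1.2 kcal/mol holds eight of ten; this step is among those counted and lies inside that span. For a further step of this class, take 1.4 kcal/mol off its reaction energy at M06-2X/def2-TZVP to estimate the one at ωB97M-V/def2-TZVP, give or take 0.2 kcal/mol (how far the span above reaches from its median); the margin tells how well the one level can stand in for the other in this class, not how accurate either is. On this step -32.9 kcal/mol less 1.4 kcal/mol gives -34.3 kcal/mol, which is the value computed at ωB97M-V/def2-TZVP to the tenth.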